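`O=[N+]([O-])c1cc[c:7]([S@@+:6]([CH2-:4])[CH2:2][CH3:8])cc1>>O=[N+]([O-])c1cc[c:7]([S:6][CH3:4])cc1.[CH2:2]=[CH2:8]`

`F[C:7](F)(F)[S@+:6]([CH2-:4])[CH2:2][CH3:8]>>F[C:7](F)(F)[S:6][CH3:4].[CH2:2]=[CH2:8]`

One class holds both reactions shown: taken from left to right as drawn, either one is an alpha',beta elimination of a free sulfonium ylide over five centres, the ylide carbon taking the beta hydrogen, giving an alkene and a sulfide.

The single change between the two structures is the group on S6: a 4-nitrophenyl group in the 4-nitrophenyl member, a trifluoromethyl group in the trifluoromethyl member. On the left-hand side of each reaction stands one molecule, the ylide. Its S6 bears a formal positive charge and is bonded to the group through C7, to the methylene carbon C4, which bears a formal negative charge, and to the ethyl carbon C2. C2 is bonded to the methyl carbon C8, which carries H8. On the right-hand side stand two molecules: ethene, made up of C2 and C8, and a sulfide with no formal charge on S6 or C4, in which C4 is a methyl carbon bearing the former H8. In both members the right-hand side has the new bond H8-C4, and C8-C2 rises to a double bond. The bonds H8-C8 and C2-S6 are gone. On each side the group sits on S6, an atom with a bond that breaks. In the 4-nitrophenyl member C7 is a ring carbon, and the nitro group stands further off, on the ring carbon opposite C7. In the trifluoromethyl member C7 carries the three fluorine atoms.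

What is compared throughout is the reaction energy at B3LYP-D3(BJ)/def2-SVP in the gas phase; right-hand side less left-hand side, taken between the separate, relaxed molecules of the two sides: that is either member's reaction energy; a difference of 1.0 kcal/mol or less is too close to call; above that, the lower reaction energy is the more negative or less positive one; neither kind of energy has structures of its own: structures and harmonic frequencies are those of B3LYP-D3(BJ)/def2-SVP; the conditions behind a free energy are an ideal gas at 1 atm for each molecule, and 298.15 K; two product molecules have more free motion than the one reactant had, and only the free energy counts that gain of entropy. The 4-nitrophenyl member's reaction energy in electronic energy amounts to -31.4 kcal/mol, the trifluoromethyl member's to -29.5 kcal/mol, so that the 4-nitrophenyl member lies 1.9 kcal/mol lower. The reaction energies in free energy are -43.4 kcal/mol (the 4-nitrophenyl member) and -41.9 kcal/mol (the trifluoromethyl member); the two differ by 1.5 kcal/mol, with the 4-nitrophenyl member the lower. The difference, the trifluoromethyl member's reaction energy less the 4-nitrophenyl member's, is what a formal exchange would cost or give: the trifluoromethyl member's reaction forwards together with the 4-nitrophenyl member's backwards. Between electronic energy and free energy the shifts in reaction energy are -12.0 kcal/mol for the 4-nitrophenyl member, -12.4 kcal/mol for the trifluoromethyl member; the difference reads +1.9 kcal/mol in electronic energy and +1.5 kcal/mol in free energy and so changes by 0.4 kcal/mol. The count for this class covers 45 pairs built from 38 reactions: the median shift of a reaction energy is 13.4 kcal/mol in size, the median change of a difference 0.4 kcal/mol; eight in ten differences change by 0.9 kcal/mol or less; 33 pairs can be ranked in electronic energy, and in free energy the ranking is unchanged in 31, reversed in none and lost, as too close, in 2; the pairs counted for the class include this pair. In the case of one more pair from this class, take the difference as it stands in electronic energy and use that value in free energy: eight pairs out of ten stay within 0.9 kcal/mol; in 31 of the 33 ranked pairs the lower member stays the same; for a single reaction energy the median shift is 13.4 kcal/mol: at least twice a difference's 0.4 kcal/mol; what is measured is the change of the kind of energy, not the error of the harmonic treatment. The rule, applied to this pair, misses by 0.4 kcal/mol, within the 0.9 kcal/mol allowed; the 4-nitrophenyl member stays the lower member, in electronic energy and in free energy.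

How often such an estimate holds was counted on some computed cases of the class; for further cases it may hold less often.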